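How high is the barrier when one ring of this molecule swings past the other? Take the drawing first: `[cH:3]1cc(OC)c[c:7]([c:2]1-[n:9]1[c:4]2c(n(Cc3n(c4c(cc(Cl)cc4)c3)CCCC#N)[c:8]1=[O:10])cnc[cH:5]2)[F:1]`. Find N9-C2, the bond at the centre of the story. On the C2 side you have a benzene ring, with a methoxy group on the carbon opposite C2. On the N9 side you have a five-membered ring fused through C4 to a pyridine ring, and H5 sits on the pyridine carbon bonded to C4. The other nitrogen of that five-membered ring carries a methylene bridge to an indole. The bridge meets the indole at the carbon beside its nitrogen; that nitrogen bears a chain ending in a nitrile, and the benzene part of the indole bears a chlorine. The origin of both energies and geometries is the neural network potential OrbMol v2.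

Now, what moves? The motion is a turn about the bond linking two aromatic rings, by way of the flat form. Which atoms flank the axis? Next to the axis, C8 bears a carbonyl oxygen, C4 belongs to a fused ring, C3 bears a hydrogen and C7 bears a fluorine. Which way round does the ring travel in this passage? Going through the plane brings C4 past C3 and C8 past C7.

The drawing leaves the shape along the way open, and you can walk through it point by point. How do the two rings lie? The angle between the two ring planes is about 70° at the start, 4° at the saddle point and about 75° at the end. The torsion C4-N9-C2-C7 is 173° at the saddle. What happens where the ring edges meet? Where C4 passes C3, H5···H3 closes to 1.72 Å at the saddle. Where C8 passes C7, O10···F1 closes to 2.43 Å at the saddle. Does the axis itself respond? At the saddle point N9-C2 comes to 1.44 Å; it is 1.42 Å at the start and 1.42 Å at the end. And what about the angle at N9? At the start the angle C8-N9-C2 is 123°, at the transition state 126°, at the end 124°.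

Now turn to the energies. Energies are gas-phase electronic energy, measured from the starting form. The turn costs a barrier of 19.1 kcal/mol. The barrier comes from a single initial conformer. You can also read off a barrier of 18.1 kcal/mol for the way back. Bear in mind the reference behind these energies. The potential stands in for ωB97M-V with def2-TZVPD. The end lies 1.0 kcal/mol above the start. A word on the route to finish. The passage with C4 facing C7 was not computed.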